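Take the step `Brc1cc[n:9][c:6]([N:3]=[N+:8]=[N-:4])c1>>Brc1cc[n:9]2[n:4][n:8][n:3][c:6]2c1`, and name the bonds that have to be made and broken by their atom labels. What do you find? One bond forms, N9-N4: the ring nitrogen N9 joins the end nitrogen N4 of the azide group, which is bonded through N3 to C6, the neighbour of N9. Nothing breaks outright in the drawing. Other bonds stay in place and change order: C6-N3 gains double-bond character, N3-N8 and C6-N9 end up single in the Kekulé form, and N8-N4, though double on both sides in that form, gives up the partial triple-bond character it has in the azide. What about the formal charges? In the reactant N8 carries a positive one and N4 a negative one, and the product as drawn carries none. As drawn, from left to right, this step is an azide-tetrazole ring closure. The product has a new five-membered ring, fused to the six-membered ring that holds the bromine.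

Where do the geometries come from? The saddle point and the minima on both sides were optimised at B3LYP-D3(BJ)/def2-SVP, and every other level you meet here is a single point on those geometries. Three questions are open. How high is the barrier at each level? What is the reaction energy at each level? And how far does each barrier stand from the one at the geometry's own level?

Unless something else is named, an energy here is an electronic energy at B3LYP-D3(BJ)/def2-SVP in the gas phase, and a barrier is counted from the reactant at its lowest located minimum.

Start with the level of the geometry, where the calculation finds a barrier in electronic energy above the reactant at its lowest located minimum at B3LYP-D3(BJ)/def2-SVP in the gas phase that comes to 21.1 kcal/mol. Next on the list stands a barrier in electronic energy above the reactant at its lowest located minimum at B3LYP/def2-SVP//B3LYP-D3(BJ)/def2-SVP in the gas phase that comes to 21.7 kcal/mol. Now change the basis set, and you have a barrier in electronic energy above the reactant at its lowest located minimum at B3LYP-D3(BJ)/6-31G(d)//B3LYP-D3(BJ)/def2-SVP in the gas phase that comes to 18.4 kcal/mol. With a different functional, the calculation arrives at a barrier in electronic energy above the reactant at its lowest located minimum at ωB97X-D/def2-SVP//B3LYP-D3(BJ)/def2-SVP in the gas phase that comes to 22.4 kcal/mol. One more basis set, and you reach a barrier in electronic energy above the reactant at its lowest located minimum at ωB97X-D/def2-TZVP//B3LYP-D3(BJ)/def2-SVP in the gas phase that comes to 22.3 kcal/mol.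

And the two ends of the step, the azide and the fused ring? Take the levels in the same order. You begin with a 2.4 kcal/mol reaction energy in electronic energy between the separate, relaxed molecules of the two sides at B3LYP-D3(BJ)/def2-SVP in the gas phase. The second entry is a 3.2 kcal/mol reaction energy in electronic energy between the separate, relaxed molecules of the two sides at B3LYP/def2-SVP//B3LYP-D3(BJ)/def2-SVP in the gas phase. For the third, the computed value is a -0.7 kcal/mol reaction energy in electronic energy between the separate, relaxed molecules of the two sides at B3LYP-D3(BJ)/6-31G(d)//B3LYP-D3(BJ)/def2-SVP in the gas phase. The fourth brings a -1.6 kcal/mol reaction energy in electronic energy between the separate, relaxed molecules of the two sides at ωB97X-D/def2-SVP//B3LYP-D3(BJ)/def2-SVP in the gas phase. The round closes with a -1.8 kcal/mol reaction energy in electronic energy between the separate, relaxed molecules of the two sides at ωB97X-D/def2-TZVP//B3LYP-D3(BJ)/def2-SVP in the gas phase.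

Now back to the saddle point. What separates each level from the geometry's own? Go through them once again, one at a time. For the second level you met, in electronic energy in the gas phase, the change from B3LYP-D3(BJ)/def2-SVP to B3LYP/def2-SVP//B3LYP-D3(BJ)/def2-SVP moves the barrier, counted from the reactant at its lowest located minimum, by 0.6 kcal/mol, which counts as about the same. With the change of basis set, in electronic energy in the gas phase, the change from B3LYP-D3(BJ)/def2-SVP to B3LYP-D3(BJ)/6-31G(d)//B3LYP-D3(BJ)/def2-SVP lowers the barrier, counted from the reactant at its lowest located minimum, by 2.7 kcal/mol. Turning to the other functional, in electronic energy in the gas phase, the change from B3LYP-D3(BJ)/def2-SVP to ωB97X-D/def2-SVP//B3LYP-D3(BJ)/def2-SVP raises the barrier, counted from the reactant at its lowest located minimum, by 1.3 kcal/mol. And for its second basis set, in electronic energy in the gas phase, the change from B3LYP-D3(BJ)/def2-SVP to ωB97X-D/def2-TZVP//B3LYP-D3(BJ)/def2-SVP raises the barrier, counted from the reactant at its lowest located minimum, by 1.2 kcal/mol.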